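`O=[C:7]1[CH2:2]/[C:1](=C\OC(F)(F)F)[O:3]1>>O=[C:7]=[O:3].FC(F)(F)OC=[C:1]=[CH2:2]`

`O=[C:7]1[CH2:2]/[C:1](=C\c2ccncc2)[O:3]1>>O=[C:7]=[O:3].C(c1ccncc1)=[C:1]=[CH2:2]`

As drawn, from left to right, either reaction is a loss of carbon dioxide from a 4-alkylidene beta-lactone to an allene.

Both the trifluoromethoxy member and the 4-pyridyl member contain the same four-membered lactone ring. The ring runs from the carbonyl carbon C7 to the methylene carbon C2, on to the ring carbon C1, then to the ring oxygen O3 and back to C7. Outside the ring, C1 is joined by a double bond to an unlabelled methine carbon, and this bond stays in place in both reactions. The two ring bonds C2-C7 and O3-C1, which lie opposite each other, break, and no new bond forms between atoms that were unconnected. C2-C1 rises to a double bond, and C7-O3 rises to a double bond. C7, with its carbonyl oxygen and O3, leaves as carbon dioxide. The one change lies on the methine carbon: the trifluoromethoxy member has the trifluoromethoxy group there, attached through its oxygen, and the 4-pyridyl member has a pyridine ring, attached through the ring carbon opposite the nitrogen. This carbon neither gains nor loses a bond, and it stands next to C1, which loses O3. The second product of each reaction is an allene, with C2 as its methylene end, C1 as its middle carbon and the methine carbon, still bearing the group, as its other end.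

A barrier means, for both members, the height above the reactant at its lowest located minimum; the geometries come from B3LYP-D3(BJ)/def2-SVP for both kinds of energy, the harmonic frequencies from the same level; every barrier below is computed at B3LYP-D3(BJ)/def2-SVP in the gas phase; a gap is called only where it is larger than 1.0 kcal/mol; for the free energies every molecule counts as an ideal gas at 1 atm and 298.15 K.

In electronic energy, the trifluoromethoxy member has a barrier of 52.3 kcal/mol and the 4-pyridyl member one of 49.8 kcal/mol; the 4-pyridyl member's is the lower by 2.5 kcal/mol.

The barriers in free energy are 48.8 kcal/mol for the trifluoromethoxy member and 45.6 kcal/mol for the 4-pyridyl member; the 4-pyridyl member's is the lower by 3.2 kcal/mol.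

The barriers move by -3.5 kcal/mol for the trifluoromethoxy member and by -4.2 kcal/mol for the 4-pyridyl member between electronic energy and free energy; taken as the 4-pyridyl member's barrier less the trifluoromethoxy member's, the gap is -2.5 kcal/mol in electronic energy and -3.2 kcal/mol in free energy, a move of 0.7 kcal/mol.

For the 59 pairs counted in this class, which 50 reactions make up, barriers move by 4.0 kcal/mol in the median, gaps by 0.6 kcal/mol, each taken without its sign; in eight of ten pairs the gap moves by 0.8 kcal/mol at most; among the 42 pairs with a called gap in electronic energy the order is the same in free energy for 38, the other way round for none and too close to call for 4; the count takes in this pair too.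

When a further pair of the class is taken up, the estimate of the gap in free energy is the gap in electronic energy, to within 0.8 kcal/mol in eight cases of ten; against a gap's 0.6 kcal/mol, a barrier's own median move is 4.0 kcal/mol: twice as much or more; these numbers are on the change of the kind of energy alone, not on how true the harmonic treatment is.

This pair's gap moves by 0.7 kcal/mol, within the allowance of 0.8 kcal/mol; the order of the two holds, with the 4-pyridyl member the lower in electronic energy as in free energy.

How often such an estimate holds was counted on some computed cases of the class; for further cases it may hold less often.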